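Which bonds have to be made and broken, label by label, in `COC[C@H:7](C)[OH:1].C/[CH:3]=[N:4]/C>>COC[C:7](C)=[O:1].C[CH2:3][NH:4]C`?

As drawn, from left to right, this step is an uncatalysed transfer of two hydrogens from an alcohol to an imine.

You make H7-C3 and H1-N4, and you break H7-C7 and O1-H1. What is the molecule on the left that gives up the hydrogens? It is the alcohol `COC[C@H:7](C)[OH:1]`, and its reacting carbon C7 carries a methyl group, a methoxymethyl group, the hydroxyl oxygen O1 and H7. That carbon is a stereocentre as drawn. Its partner, `C/[CH:3]=[N:4]/C`, is an imine: C3 carries a methyl group and one hydrogen of its own, and N4, doubly bonded to C3, carries a methyl group. Where do the hydrogens end up? H7 passes from C7 to C3, and H1 passes from O1 to N4. On the right you find two molecules. C7-O1 rises to a double bond, which gives the ketone `COC[C:7](C)=[O:1]`, methoxyacetone, and C7 is a stereocentre no longer. C3-N4 drops to a single bond, which gives the amine `C[CH2:3][NH:4]C`, where N4 carries the former H1, a methyl group and the ethyl group built on C3.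

The energies are electronic, in the gas phase; by reaction energy is meant the difference between the separate, relaxed molecules of the two sides; both levels are run on one set of geometries, from B3LYP-D3(BJ)/def2-SVP. At M06-2X/def2-TZVP this step's reaction energy is -2.6 kcal/mol; at ωB97M-V/def2-TZVP it is -3.7 kcal/mol, a shift of -1.1 kcal/mol. Over 168 counted steps of this class, the same change of level shifts the reaction energy by -1.2 kcal/mol in the median, by -1.6 kcal/mol to -0.9 kcal/mol in eight of ten; among those counted, this step lies inside that span. On a further step of the class, take 1.2 kcal/mol off its reaction energy at M06-2X/def2-TZVP to estimate the one at ωB97M-V/def2-TZVP; the margin is 0.4 kcal/mol, that span's farthest reach from its median; it is the shift's spread that the margin measures: how near either level comes to the true value is another matter. On this step: -2.6 kcal/mol less 1.2 kcal/mol gives -3.8 kcal/mol; the calculation at ωB97M-V/def2-TZVP has -3.7 kcal/mol; 0.1 kcal/mol apart, inside the margin.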